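Take this step with me: `C(C[N:9](CCC[CH2:5][Br:1])CCCn1c2c(c(ncn2)N)c(c1C(CF)=O)-c1ccc(cc1)C)#N>>c1c(C)ccc(c1)-c1c(n(CCC[N+:9]2(CCC[CH2:5]2)CC#N)c2ncnc(c21)N)C(CF)=O.[Br-:1]`. What strikes you on seeing it? The forecaster thought of charge. It reasoned that a neutral molecule would give a cation and a bromide anion. The forecaster argued that in the gas phase only the attraction between those two ions should pay for the separation. It judged this to be the main reason for the barrier.

Now read the drawing yourself. N9 carries three carbon chains. One holds the cyano group, one runs to the ring system, and one runs over four carbons to C5, which bears Br1. The N9-C5 bond forms and the C5-Br1 bond breaks. In the product a five-membered ring holds the positively charged nitrogen. In kind, the step is a displacement of bromide by an amine of the same chain, which closes a ring.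

What about that cyano group? The forecaster reasoned that it would pull density from the lone pair on N9. That should make the amine a poorer nucleophile and raise the barrier. The forecaster expected bromide to help as a good leaving group. It thought the large ring system and nearby hydrogens could offer the departing bromide some stabilising contacts.

And the transition state? The forecaster pictured C5-Br1 stretched well beyond a normal bond. It reasoned that the leaving group would need a strong push in the gas phase. It expected N9-C5 to be fairly advanced for that reason.

So what do the numbers say? A neural network potential named OrbMol v2 produced the geometries and energies. The scale is gas-phase electronic energy, from the path's first minimum.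

For the step as a whole, the calculation arrives at a reaction energy that comes to 11.1 kcal/mol from one end of the path to the other, the products lying together as an ion pair. How high is the climb? The computed step has a 27.5 kcal/mol barrier. The blind forecast of 29.0 kcal/mol for the barrier ended up 1.5 kcal/mol too high. One initial conformer underlies the barrier.

Now look at the bonds. The Wiberg bond orders were taken from GFN2-xTB. How far have the two bonds changed at the transition state? The computation gives a bond order of 0.36 for N9-C5 at the transition state, alongside a bond order of 0.51 for C5-Br1.

What of the lengths? Take C5-Br1. The optimised reactant shows C5-Br1 at 1.96 Å at the path's start. Set beside it, the computed saddle point has C5-Br1 of length 2.54 Å at the saddle point. The forecast of 2.58 Å for C5-Br1 lay 0.04 Å too long.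

Then comes N9-C5. The optimised product shows N9-C5 of length 1.52 Å at the path's product end. Set beside that, the computed saddle point has N9-C5 of length 2.01 Å at the saddle. The forecast of 2.02 Å for N9-C5 ended up 0.01 Å too long. The potential was built to copy ωB97M-V/def2-TZVPD. The uphill reaction energy belongs to the gas phase. A polar solvent stabilises the ammonium and bromide ions, and there such a ring closure runs downhill.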